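Question: in `O=[C:8]1[CH2:5][C:3](Cl)=[C:6](c2ccccc2)[CH2:2][O:4]1>>O=[C:8]=[O:4].Cl[C:3](=[CH2:5])[C:6](c1ccccc1)=[CH2:2]`, which bonds have to be made and broken, and what barrier does the step carry?

As drawn, from left to right, this step is a retro-hetero-Diels-Alder loss of carbon dioxide from a 3,6-dihydro-2-pyranone to a diene.

The two bonds to break are C5-C8 and C2-O4, both single bonds of the one non-benzene ring. No pair of atoms that is unbonded in the reactant gets a bond: what has to be made is extra bond order between atoms that are already neighbours. C5-C3 rises to a double bond, C6-C2 rises to a double bond and O4-C8 rises to a double bond, while C3-C6 drops to a single bond.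

The reactant `O=[C:8]1[CH2:5][C:3](Cl)=[C:6](c2ccccc2)[CH2:2][O:4]1` is a cyclic ester with a six-membered ring, read round as C8, C5, C3, C6, C2, O4. C8 is the carbonyl carbon: it carries the exocyclic oxygen and is bonded to the ring oxygen O4 and to C5. C5 is a methylene group between C8 and C3. C3 bears the chlorine and C6 the phenyl group, and these two atoms share the ring's carbon-carbon double bond. C2 is a second methylene group, between C6 and O4. The bonds to the chlorine and to the phenyl group are absent from the list of bonds that change.

The right-hand side holds no ring but the phenyl ring. New there are `O=[C:8]=[O:4]`, in which C8 bears two doubly bonded oxygens, one of them O4, and `[CH2:5]=[C:3](Cl)[C:6](=[CH2:2])c1ccccc1`, an open chain of four carbons with C5 and C2 as its methylene ends.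

Barriers from the reactant at its lowest located minimum, in electronic energy, in the gas phase, on geometries optimised at B3LYP-D3(BJ)/def2-SVP.

41.4 kcal/mol at B3LYP/def2-SVP, 40.3 kcal/mol at B3LYP-D3(BJ)/def2-SVP: this step's barrier moves by -1.1 kcal/mol between the two.

That move has a median of -1.0 kcal/mol in its class (476 steps computed alike) and runs from -1.7 kcal/mol to -0.1 kcal/mol in eight of ten: this step lies inside that span.

For a next step of this class computed alike: add the class's median to the barrier at B3LYP/def2-SVP and allow for 0.9 kcal/mol: so near the sum came to the barrier at B3LYP-D3(BJ)/def2-SVP in eight of ten or more of these steps.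

On this step itself 41.4 kcal/mol with the median added gives 40.4 kcal/mol, 0.1 kcal/mol from the 40.3 kcal/mol at B3LYP-D3(BJ)/def2-SVP: within that allowance.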